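Groups at the reacting atoms, read off the drawing: `N#CC[C@:1]1(c2ccccc2)[CH2:2][C:6](=O)[O:5]1>>N#CC[C:1](c1ccccc1)=[CH2:2].O=[C:6]=[O:5]`. As drawn, from left to right, this step is a loss of carbon dioxide from a beta-lactone ([2+2] cycloreversion to an alkene). C1 carries a phenyl group and a cyanomethyl group, and it is the stereocentre of the reactant. Its neighbour C2 is a methylene carbon with two hydrogens, bonded to C1 and C6. C6 is the carbonyl carbon of the lactone: it bears the exocyclic oxygen and is bonded to the ring oxygen O5, which is bonded to C1 in turn. Note for later: the reactant is one molecule holding a four-membered ring. The product side has two molecules. One is an alkene with C1 and C2 as its double-bonded carbons, phenyl and cyanomethyl both on C1, two hydrogens on C2, and no stereocentre. The other is carbon dioxide, made of C6, O5 and the carbonyl oxygen. C2-C6 breaks, and C1-O5 breaks. The product side has no new pair of bonded atoms. C2-C1 rises to a double bond, and O5-C6 rises to a double bond. A reaction energy is the difference between the separate, relaxed molecules of the two sides; only the level of the energy changes: the geometries are those of B3LYP-D3(BJ)/def2-SVP; electronic energies in the gas phase are used throughout. This step's reaction energy reads -8.8 kcal/mol at B3LYP-D3(BJ)/def2-SVP and -14.8 kcal/mol at B3LYP-D3(BJ)/def2-TZVP, a shift of -6.0 kcal/mol. Within the class, over 172 counted steps, the same change of level shifts the reaction energy by -6.0 kcal/mol in the median, by -6.7 kcal/mol to -5.1 kcal/mol in eight of ten; this step, one of those counted, lies inside that span. On a further step of the class, take 6.0 kcal/mol off the value at B3LYP-D3(BJ)/def2-SVP, and the result estimates its reaction energy at B3LYP-D3(BJ)/def2-TZVP, with a margin of 0.9 kcal/mol, as far as that span reaches from the median; that margin is on the change of level alone. On this step -8.8 kcal/mol less 6.0 kcal/mol gives -14.8 kcal/mol, which is the value computed at B3LYP-D3(BJ)/def2-TZVP to the tenth.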